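How high is the barrier for `Fc1cccc([CH2:7][OH:1])c1.C[C:2](CF)=[O:4]>>Fc1cccc([CH:7]=[O:1])c1.C[C@H:2](CF)[OH:4]`, and what does its transition state look like?

On seeing only these structures, a forecaster reasoned that both hydrogens would move at once in a single cyclic arrangement. Let us read the drawing before we follow that thought any further. As drawn, from left to right, this step is an uncatalysed transfer of two hydrogens from an alcohol to a carbonyl group. Of the two molecules, partner A is `[OH:1][CH2:7]c1cccc(F)c1`, which bears O1, H1, H7 and C7, and partner B is `C[C:2](=[O:4])CF`, which bears C2 and O4. In partner A, C7 carries H7, O1 and the ring that bears the fluorine, and O1 carries H1. In partner B, C2 carries a methyl group, a fluoromethyl group and the doubly bonded O4. As drawn, H7-C7 and O1-H1 break, while H7-C2 and H1-O4 form. C7-O1 rises to a double bond and C2-O4 drops to a single bond. Each hydrogen lands on a different atom of partner B: the former H7 on C2, the former H1 on O4.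

The forecaster argued that the two oxygens and the two carbons would have to come close. It reasoned that the electrons would have to reorganise as C7-O1 and C2-O4 changed. The forecaster judged that the lack of any catalyst to polarise the carbonyl group would set the height of the barrier. It concluded that the step should lie close to thermoneutral. The forecaster inferred that such a balance would give a central, roughly symmetric transition state. It pictured H7 midway between C7 and C2. It pictured H1 shared between O1 and O4, with O1-H1 stretched.

Now let us go through the calculation the way one would at a blackboard: geometry, then bond orders, then charges, and the energy at the end. In the calculation, the path runs in one stage.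

Take H1 to begin with, on its way from O1 to O4. The optimised structures have O1-H1 at 0.97 Å at the reactant end of the path and O1-H1 at 1.18 Å at the transition state. The forecast of 1.20 Å for O1-H1 is 0.02 Å longer than the calculated value and counts as a hit. On the receiving side stands H1-O4 at 1.21 Å, and the path ends with H1-O4 at 0.97 Å at the product end of the path.

Now for H7. This hydrogen starts out with H7-C7 at 1.11 Å at the reactant end of the path and ends with H7-C2 at 1.11 Å at the product end of the path. The saddle point holds H7-C7 at 1.34 Å at the transition state and H7-C2 at 1.34 Å. For the new bond on C2, the forecast of 1.40 Å for H7-C2 is 0.06 Å longer than the calculated value and counts as a hit.

Lengths tell us where the atoms stand; bond orders tell us how much of each bond is there. By bond order is meant the Wiberg bond order in the IAO basis, by charge the IAO charge, at B3LYP-D3(BJ)/def2-SVP. On the side of partner A, the bond order of H7-C7 at the transition state, 0.46, and that of O1-H1, 0.45, are about the same. On the side of partner B, the bond order of H7-C2 at the transition state, 0.45, and that of H1-O4, 0.42, are about the same. The two carbon-oxygen bonds stand at C7-O1 with a bond order of 1.29 at the transition state and C2-O4 with a bond order of 1.29. Along the path H7-C7 and O1-H1 change together. In terms of progress, the four forming and breaking bonds have made 48% of their change in bond order on average at the transition state, with a synchronicity of 0.98 at the transition state. At the transition state, H7-C2, H1-O4, H7-C7 and O1-H1 are about equally far along. As for the balance among the four bonds, the blind forecast that the transition state would be central holds: the transition state is central.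

How much charge crosses between the two molecules? Partner A has given up 0.21 e of charge at the transition state, and partner B has taken up 0.21 e of charge at the transition state. Atom by atom, the carbon that gives up H7 in partner A shows -0.03 e on C7 at the reactant end of the path and 0.13 e on C7 at the transition state. The carbon that receives it shows 0.39 e on C2 at the reactant end of the path and 0.26 e on C2 at the transition state. The two oxygens complete the view, with -0.54 e on O1 at the reactant end of the path and -0.48 e on O1 at the transition state on one side, and -0.41 e on O4 at the reactant end of the path and -0.49 e on O4 at the transition state on the other.

That leaves the height, which was your first question. What follows is electronic energy at ωB97X-D/def2-SVP on geometries from B3LYP-D3(BJ)/def2-SVP in the gas phase, with each barrier counted from the complex of the two partners, wherever nothing else is named. For the two ends of the path, next comes a reaction energy that comes to 2.6 kcal/mol in electronic energy between the minima at the two ends of the path at ωB97X-D/def2-SVP//B3LYP-D3(BJ)/def2-SVP in the gas phase. To see what the climb is made of, pull the two partners apart while each keeps its shape from the saddle point. The electronic distortion energy of partner B at B3LYP-D3(BJ)/def2-SVP in the gas phase, 16.2 kcal/mol, is smaller than that of partner A, 45.2 kcal/mol. The 45.2 kcal/mol of electronic energy to distort partner A, the 16.2 kcal/mol of electronic energy to distort partner B and the electronic interaction energy of -44.6 kcal/mol between them add up to the barrier of 16.8 kcal/mol in electronic energy above the separated molecules at B3LYP-D3(BJ)/def2-SVP in the gas phase. The answer to your question is a 33.2 kcal/mol barrier in electronic energy above the complex of the two partners at ωB97X-D/def2-SVP//B3LYP-D3(BJ)/def2-SVP in the gas phase. The blind forecast of 38.0 kcal/mol for the barrier in electronic energy above the complex of the two partners at ωB97X-D/def2-SVP//B3LYP-D3(BJ)/def2-SVP in the gas phase lies 4.8 kcal/mol over the calculated value.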